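Which bonds have to be made and broken in `CC(C)/[CH:8]=[S+:5]/[O-:7].CC(=O)OC[C:6]#[C:2]C>>CC(=O)OC[C:6]1=[C:2](C)[O:7][S:5][C@@H:8]1C(C)C`? C8-C6 and O7-C2 form. No bond breaks outright. C8-S5 drops to a single bond, and C6-C2 drops to a double bond. S5-O7 is drawn as a single bond on both sides of the arrow.

What does each reactant bring to these bonds? One reactant brings the three-atom unit C8, S5 and O7, drawn with a positive charge on S5 and a negative charge on O7. C8 carries one hydrogen and an isopropyl group. The other reactant brings the triple bond C6-C2, with a methyl group on C2 and, on C6, a methylene that carries the oxygen of the ester group.

Which ends meet? C8 joins C6, the carbon with the methylene, and O7 joins C2, the carbon with the methyl group. The two ends of the three-atom unit thus add across the two carbons of the triple bond.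

What ring does this give? Read around the product, the ring runs C8, C6, C2, O7, S5 and back to C8, five atoms as drawn. The formal charges on S5 and O7 are gone in the product, and C8 is now a stereocentre.

How is this reached? C8-C6 and O7-C2 form in the same step, and at the transition state the reacting atoms form a ring of five atoms. The isopropyl group, the methyl group and the ester group stay outside this ring.

How high is the barrier of this step?

Each number in a solvent rests on single points at the gas-phase geometries, in electronic energy at B3LYP-D3(BJ)/def2-SVP, and is set against the gas phase; the barrier is counted from the complex of the two partners; up to 0.5 kcal/mol counts as about the same. The calculation gives a barrier of 21.0 kcal/mol in the gas phase for this ring closure.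

The conductor-like model leaves the barrier unchanged to the tenth of a kcal/mol in acetonitrile and raises it by 0.1 kcal/mol in toluene: both count as about the same as in the gas phase. SMD leaves the barrier unchanged to the tenth of a kcal/mol in acetonitrile and leaves it unchanged to the tenth of a kcal/mol in toluene: both count as about the same as in the gas phase. For each solvent the two continuum models, the conductor-like one and SMD, give barriers within 0.5 kcal/mol of each other.

The charges are IAO charges. The labelled atoms are, as drawn, C8, S5 and O7 of the three-atom unit and C6 and C2 of the triple bond; at them C8-C6 and O7-C2 form, C8-S5 drops to a single bond, C6-C2 drops to a double bond, and S5-O7 stays drawn as a single bond. At the transition state the labelled atoms bear 0.24 e less charge, signs aside, than at the reactant end of the path. In every 100 steps computed alike whose labelled atoms bear over 0.10 e less charge, signs aside, at the transition state, acetonitrile in the conductor-like model lowers the barrier in 31, raises it in 34 and leaves it about the same in 35: this step belongs to the 35 with about the same barrier; in SMD acetonitrile leaves this step's barrier about the same.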